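One bond has to be made and one broken in `C[Si:9](C)(C)[CH2:6][C:8](c1ccccc1)=[O:7]>>C[Si:9](C)(C)[O:7][C:8](c1ccccc1)=[CH2:6]`. Si9-O7 forms. Si9-C6 breaks. As drawn, from left to right, this step is a 1,3-shift of a silyl group from carbon to oxygen. The reactant, `C[Si:9](C)(C)[CH2:6][C:8](=[O:7])c1ccccc1`, is a ketone that carries a trimethylsilyl group on the carbon next to its carbonyl group. The carbonyl carbon C8 has three neighbours: the oxygen O7 through a double bond, an unsubstituted phenyl ring through a single bond, and the methylene carbon C6, also through a single bond. C6 bears two hydrogen atoms and links C8 to Si9. Si9 is a tetravalent silicon atom with three methyl groups, and C6 is its fourth neighbour. O7 is terminal in the reactant, bonded to C8 alone. Neither molecule carries a formal charge. The atoms C6, C8 and O7 make up the three-atom chain whose two ends exchange the silicon atom. Two further changes lie within this chain: C6-C8 rises to a double bond, and C8-O7 drops to a single bond. The two hydrogen atoms on C6, the three methyl groups on Si9 and the phenyl ring on C8 stay attached to the same atoms throughout the step. The product, `[CH2:6]=[C:8]([O:7][Si:9](C)(C)C)c1ccccc1`, is a silyl enol ether: O7 now bridges Si9 and C8, Si9 bears O7 and its three methyl groups, and C6 is a terminal methylene end doubly bonded to C8, which keeps the phenyl ring.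

On geometries from B3LYP-D3(BJ)/def2-SVP throughout: electronic energies in the gas phase, with barriers from the reactant at its lowest located minimum. Between B3LYP-D3(BJ)/def2-SVP and B3LYP-D3(BJ)/def2-TZVP this step's barrier moves by -1.7 kcal/mol: from 33.6 kcal/mol to 31.9 kcal/mol. In its class, 118 steps computed alike, the same change comes to -1.6 kcal/mol in the median and to between -2.1 kcal/mol and -1.2 kcal/mol in eight of ten: this step lies inside that span. The barrier at B3LYP-D3(BJ)/def2-SVP with the class's median added came within 0.5 kcal/mol of the barrier at B3LYP-D3(BJ)/def2-TZVP in eight of ten or more of these steps: allow for as much on a next step of the class. On this step itself 33.6 kcal/mol with the median added gives 32.0 kcal/mol, 0.1 kcal/mol from the 31.9 kcal/mol at B3LYP-D3(BJ)/def2-TZVP: within that allowance; taken as it is, the barrier at B3LYP-D3(BJ)/def2-SVP misses that at B3LYP-D3(BJ)/def2-TZVP by 1.7 kcal/mol; this step is one of the 118 steps counted.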